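On the left of `C[S@@:3]([CH2:5][C:8](c1ccncc1)=[CH2:1])=[O:4]>>C[S:3][O:4][CH2:1][C:8](c1ccncc1)=[CH2:5]`, the sulfur S3 carries a methyl group, the oxygen O4 and the methylene carbon C5; C5 is joined to C8, which bears a pyridine ring, attached through the ring carbon para to the nitrogen, and a double bond to the terminal methylene carbon C1. The step drawn here, read from left to right, is a [2,3]-sigmatropic rearrangement of an allylic sulfoxide or selenoxide (the Mislow-Evans type). The reactant `[CH2:1]=[C:8]([CH2:5][S@:3](C)=[O:4])c1ccncc1` is an allylic sulfoxide, with S3 drawn as a stereocentre of defined configuration. The product `[CH2:5]=[C:8]([CH2:1][O:4][S:3]C)c1ccncc1` is a sulfenate ester, in which S3 is divalent and carries no stereo mark, and O4 links S3 to C1. New on the product side is C1-O4, between the oxygen and the former alkene end. C5-S3 breaks, and C5 becomes the terminal methylene carbon of the new alkene. C8-C5 rises to a double bond. C1-C8 drops to a single bond, and C1 is now a methylene carbon bonded to oxygen. S3-O4 drops to a single bond. At the transition state, S3, O4, C1, C8 and C5 form a ring of five atoms. By reaction energy is meant the difference between the reactant and the product, each at its lowest located minimum; all energies are electronic energies in the gas phase; only the level of the energy changes: the geometries are those of B3LYP-D3(BJ)/def2-SVP. From M06-2X/def2-TZVP to ωB97M-V/def2-TZVP this step's reaction energy goes from -1.8 kcal/mol to 0.4 kcal/mol: the reaction energy shifts by +2.2 kcal/mol; the reaction energy's sign turns between the two levels. In this class, with 139 steps counted, the shift has a median of +1.4 kcal/mol, eight of ten from 0.0 kcal/mol to +2.2 kcal/mol; this step is among those counted and lies at the upper end of that span. As to a further step of the class, the reaction energy at ωB97M-V/def2-TZVP is estimated as the one at M06-2X/def2-TZVP plus 1.4 kcal/mol, allowing 1.4 kcal/mol, that span's farthest reach from its median; it is the shift's spread that the margin measures: how near either level comes to the true value is another matter. Applied to this step, the rule turns -1.8 kcal/mol into -0.4 kcal/mol (plus 1.4 kcal/mol), against 0.4 kcal/mol at ωB97M-V/def2-TZVP; 0.8 kcal/mol apart, inside the margin.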